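At the reactant end of the path, before any bond has started to change, the two molecules are those on the left of this scheme: `C=CC[N+:9](=[CH2:8])[O-:6].CC(=O)N[CH:4]=[CH2:2]>>C=CC[N:9]1[CH2:8][C@H:4](NC(C)=O)[CH2:2][O:6]1`.

As drawn, from left to right, this step is a 1,3-dipolar cycloaddition of a nitrone to an alkene.

What is the nitrone here? Its reacting part is a row of three atoms, C8, N9 and O6. C8 is an unsubstituted methylene end, joined to N9 by a double bond. N9 carries the formal positive charge. O6 is joined to N9 by a single bond and carries the formal negative charge. The third substituent on N9 is an allyl group, and the carbon-carbon double bond of that group takes no part in the step.

What does the alkene bring? Its double bond joins C4 and C2. C2 is a methylene end with two hydrogens. C4 bears one hydrogen and an acetylamino group, so an amide nitrogen stands directly on the double bond. That nitrogen in turn carries a hydrogen and the acetyl group.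

Which new bonds form? Two, and the labels say which ends meet. C8-C4 forms between the methylene end of the nitrone and the substituted carbon of the alkene. O6-C2 forms between the oxygen of the nitrone and the methylene end of the alkene.

What happens to the old double bonds? C8-N9 drops to a single bond, and C4-C2 drops to a single bond. No atom leaves either molecule, and the formal charges on N9 and O6 are gone in the drawn product.

What stands at the product end? One molecule, `C=CC[N:9]1[CH2:8][C@H:4](NC(C)=O)[CH2:2][O:6]1`, with a five-membered ring that runs from O6 through N9, C8, C4 and C2 and closes back on O6. The ring nitrogen and the ring oxygen are joined directly. N9 still bears the allyl group, its double bond intact. C4 bears the acetylamino group and is a stereocentre as drawn, and it lies between two ring methylene groups, C8 and C2.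

What lies between the two ends? A path traced from the saddle point down to both sides, with a transition state of endo shape. How far have the bonds come at that saddle point, and where does this step stand among its like?

A bond's progress is the share made of its change in Wiberg bond order from end to end of the path; the energies, electronic, in the gas phase, at B3LYP-D3(BJ)/def2-SVP, count from the complex of the two partners. The barrier comes to 26.4 kcal/mol, the reaction energy to -8.5 kcal/mol. At the saddle point C8-C4 measures 2.13 Å (bond order 0.43) and O6-C2 measures 2.06 Å (bond order 0.40).

At the saddle point the two forming bonds have come 43% of their way on the mean; its class, 415 steps computed alike, has a median of 39%, with eight of ten from 30% to 42%: this step lies at the upper edge of that span, within a point of its end. Halved at the median of their reaction energies, -20.9 kcal/mol, these steps show a median of 37% at the saddle points of the more downhill half and of 41% in the other half: in this class the bonds have come less far at the saddle points of the more downhill steps; this step is of the less downhill half. Three classes computed alike, in the order of their median reaction energies, each with that median and with the median of how far the bonds have come at its saddle points: 1,461 steps of the kind a 1,3-dipolar cycloaddition of a nitrile oxide to an alkene: -34.6 kcal/mol, 26%; this step's own class, 415 steps: -20.9 kcal/mol, 39%; 74 steps of the kind a loss of dinitrogen from a 2,5-disubstituted tetrazole to a nitrile imine: +20.4 kcal/mol, 68%. On a next step of this step's class allow for 9 points to either side of the class's median: eight of ten or more of its steps lie within that; less far the more downhill that next step is. At the more reliable ωB97M-V/def2-TZVP the median reaction energy for the 1,3-dipolar cycloaddition of a nitrile oxide to an alkene would be about -45 kcal/mol in place of -34.6 kcal/mol.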